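In `CC(=O)O[C:1]1=[CH:8][C:9](=O)[C@@H:2]1F>>CC(=O)O/[C:1]([CH:8]=[C:9]=O)=[CH:2]/F` the bond that has to break is C9-C2, and no pair of atoms is newly joined. Three further bonds change their order. C9-C8 rises to a double bond. C1-C2 rises to a double bond as well. C8-C1 drops to a single bond.

What carries these bonds in the reactant? The reactant `CC(=O)O[C:1]1=[CH:8][C:9](=O)[C@@H:2]1F` is a ring of four carbon atoms. C1 bears the acetoxy group through an oxygen atom and is joined by the ring's double bond to C8. C8 bears one hydrogen and is joined to C9, the ketone carbon. C2 bears fluorine and one hydrogen, is a stereocentre as drawn, and closes the ring by joining both C9 and C1.

What stands at the other end? The product `CC(=O)O/[C:1]([CH:8]=[C:9]=O)=[CH:2]/F` is an open chain that runs C2, C1, C8, C9. C9 carries two double bonds, one to its oxygen and one to C8: the chain ends in a ketene. C8 still bears its hydrogen and stands between C1 and C9. C2 keeps its fluorine and its hydrogen, is a stereocentre no longer, and is double-bonded to C1, which keeps the acetoxy group.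

How do the electrons get from one drawing to the other? With curved arrows, the pair of C9-C2 moves into C1-C2, and the double-bond pair of C8-C1 moves into C9-C8. Two pairs shift and the ring is open. The acetoxy group, the fluorine and the ketone oxygen stay on their atoms throughout.

How high is the saddle point between these two structures?

Energies are electronic, at B3LYP-D3(BJ)/def2-SVP; the barrier is counted from the minimum at the reactant end of the path; each number in a solvent rests on single points at the gas-phase geometries and is set against the gas phase; 0.5 kcal/mol or less counts as about the same. For this ring opening the calculation gives a barrier of 31.7 kcal/mol in the gas phase. With the conductor-like model, acetonitrile raises the barrier by 2.2 kcal/mol; toluene raises it by 1.2 kcal/mol. With SMD, acetonitrile raises the barrier by 2.9 kcal/mol; toluene raises it by 2.0 kcal/mol. Between the conductor-like model and SMD the barrier differs most for toluene: by 0.8 kcal/mol, SMD's being the higher.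

By charge is meant the IAO charge. The labelled atoms are the carbons C1, C2, C8 and C9 of the drawn ring, and at them C9-C2 breaks, C9-C8 rises to a double bond, C1-C2 rises to a double bond, and C8-C1 drops to a single bond. The labelled atoms bear about as much charge, whatever its sign, at the transition state as at the reactant end of the path. Of every 100 steps computed alike whose labelled atoms bear about as much charge, signs aside, at the transition state, acetonitrile in the conductor-like model lowers the barrier in 48, leaves it about the same in 35 and raises it in 17: this step is one of the 17 with the higher barrier; in SMD acetonitrile raises this step's barrier.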